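`CO[C:4](C)=[C:1]=O.COC[CH:7]=[O:6]>>COC[C@@H:7]1[C@@:4](C)(OC)[C:1](=O)[O:6]1`

`CC(C)[C:4](C)=[C:1]=O.COC[CH:7]=[O:6]>>COC[C@@H:7]1[C@@:4](C)(C(C)C)[C:1](=O)[O:6]1`

The two reactions drawn here belong to one class: read from left to right, each is a [2+2] cycloaddition of a ketene with a carbonyl compound to a beta-lactone.

One group separates the two drawings: the methoxy member carries a methoxy group on C4 of its ketene, and the isopropyl member carries an isopropyl group on that atom. In each ketene, C4 also bears a methyl group and is doubly bonded to C1, the central ketene carbon, which is doubly bonded to its own oxygen. The partner is the same molecule in both members: methoxyacetaldehyde, an aldehyde whose carbonyl carbon C7 and carbonyl oxygen O6 are the reacting atoms, with a hydrogen and a methoxymethyl group on C7. In both members two bonds form, C4-C7 and C1-O6. Nothing breaks outright as drawn: C4-C1 drops to a single bond, and C7-O6 drops to a single bond. The varied group stands directly on C4, an atom that gains a bond. Each product is a beta-lactone, a four-membered ring of three carbons and one oxygen. In it, C1 is the lactone carbonyl carbon, C4 bears the methyl group and the varied group, and C7 bears the methoxymethyl group.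

No structure is optimised anew for either level: the geometries are those of B3LYP-D3(BJ)/def2-SVP; two barriers that lie 1.0 kcal/mol or less apart count as too close to call; all barriers here are electronic energies in the gas phase; the two barriers have one kind of zero: the separated molecules.

At B3LYP-D3(BJ)/def2-SVP the barrier is 9.7 kcal/mol for the methoxy member and 20.2 kcal/mol for the isopropyl member, a gap of 10.5 kcal/mol with the methoxy member as the lower.

For the methoxy member the barrier at B3LYP-D3(BJ)/def2-TZVP is 13.1 kcal/mol, for the isopropyl member it is 23.9 kcal/mol: the methoxy member has the lower one, by 10.8 kcal/mol.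

The barriers move by +3.4 kcal/mol for the methoxy member and by +3.7 kcal/mol for the isopropyl member between B3LYP-D3(BJ)/def2-SVP and B3LYP-D3(BJ)/def2-TZVP; the gap between the two, counted as the isopropyl member's barrier less the methoxy member's, changes from +10.5 kcal/mol to +10.8 kcal/mol, by 0.3 kcal/mol.

Taking the counted pairs of the class together, 461 pairs of 357 reactions, the sizes of the moves have these medians: 2.8 kcal/mol for a barrier, 0.4 kcal/mol for a gap; for eight of ten gaps the move is 0.8 kcal/mol or less; the order that is called at B3LYP-D3(BJ)/def2-SVP, in 338 pairs, stands at B3LYP-D3(BJ)/def2-TZVP in 323, is turned round in none and is too close to call in 15; this pair is one of those counted.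

Should a further pair of this class come up, take the gap at B3LYP-D3(BJ)/def2-SVP as the estimate of the gap at B3LYP-D3(BJ)/def2-TZVP, usually to within 0.8 kcal/mol; a single barrier is another matter: its median move, 2.8 kcal/mol, is at least twice the gap's, 0.4 kcal/mol; what is counted is how the change of level carries through a pair, not the error of either level.

This pair's own move of the gap, 0.3 kcal/mol, lies within the 0.8 kcal/mol of eight in ten; the pair's order holds: the methoxy member has the lower barrier at B3LYP-D3(BJ)/def2-SVP and at B3LYP-D3(BJ)/def2-TZVP.

How often such an estimate holds was counted on some computed cases of the class; for further cases it may hold less often.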